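Question: how high is the barrier for the ring closure between `[CH2:4]=[CH:1][C:7](=[CH2:8])C(F)(F)F` and `O=C/[CH:6]=[CH:9]/Cl`, and what does that number depend on?

Read the structures as drawn. The diene carbon C7 bears a trifluoromethyl group and is joined to C1 and C8. In the other partner C6 carries the formyl group and C9 carries chlorine. C4-C9 forms and C8-C6 forms, giving `O=C[C@H]1CC(C(F)(F)F)=CC[C@@H]1Cl`. The reacting atoms make a ring of six atoms at the transition state, which is exo and has the formyl group s-cis to the C6-C9 double bond.

The forecaster reasoned that formyl group and chlorine draw electrons from one partner while the trifluoromethyl group was thought to drain the diene. It expected this mismatch to weaken the orbital interaction, and it expected the chlorine on C9 to hamper the approach. The barrier should then exceed that of a plain diene with a simple unsaturated aldehyde. The forecaster argued that trading two pi bonds for two sigma bonds would release much energy, and it thought that the trifluoromethyl and chloro groups would trim this release.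

First the convention: barriers are counted from the separated molecules; unless something else is named they are given in electronic energy, in the gas phase, at ωB97M-V/def2-TZVP//B3LYP-D3(BJ)/def2-SVP. The saddle point of this step has a barrier of 17.5 kcal/mol in electronic energy above the separated molecules at ωB97M-V/def2-TZVP//B3LYP-D3(BJ)/def2-SVP in the gas phase. On the height of the climb, the blind forecast of 25.0 kcal/mol for the barrier in electronic energy above the separated molecules at ωB97M-V/def2-TZVP//B3LYP-D3(BJ)/def2-SVP in the gas phase lies 7.5 kcal/mol over the calculated value. The blind forecast of -34.0 kcal/mol for the reaction energy in electronic energy between the separate, relaxed molecules of the two sides at ωB97M-V/def2-TZVP//B3LYP-D3(BJ)/def2-SVP in the gas phase lies 16.5 kcal/mol over the calculated value.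

Now the kind of energy. With vibrations included, going from electronic energy to electronic energy with zero-point energy at B3LYP-D3(BJ)/def2-SVP in the gas phase raises the barrier, counted from the separated molecules, by 1.6 kcal/mol. Next, going from electronic energy to enthalpy at B3LYP-D3(BJ)/def2-SVP in the gas phase moves the barrier, counted from the separated molecules, by 0.9 kcal/mol, which counts as about the same. One step on, going from electronic energy to free energy (harmonic, 1 atm) at B3LYP-D3(BJ)/def2-SVP in the gas phase raises the barrier, counted from the separated molecules, by 14.5 kcal/mol. The treatment after Grimme places each vibration's entropy between that of a harmonic oscillator and that of a free rotor, nearer the rotor the softer the vibration, while zero-point energy and enthalpy stay harmonic. With it the calculation arrives at a barrier of 33.0 kcal/mol in free energy (low modes after Grimme, 1 atm) above the separated molecules at ωB97M-V/def2-TZVP//B3LYP-D3(BJ)/def2-SVP in the gas phase. Changing the standard state leads to a barrier of 31.1 kcal/mol in free energy (low modes after Grimme, 1 M) above the separated molecules at ωB97M-V/def2-TZVP//B3LYP-D3(BJ)/def2-SVP in the gas phase.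

Finally the starting point of the count. Taking the other zero, one finds a barrier of 20.8 kcal/mol in electronic energy above the complex of the two partners at ωB97M-V/def2-TZVP//B3LYP-D3(BJ)/def2-SVP in the gas phase. At the level of the geometry, counted from the complex of the two partners the barrier in electronic energy at B3LYP-D3(BJ)/def2-SVP in the gas phase is 5.5 kcal/mol higher than counted from the separated molecules. One caution: in a basis of this size each partner borrows the other's basis functions once the two are close, which lowers the complex and the transition state by a few kcal/mol against the separated molecules (basis-set superposition).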